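Which groups sit at the reacting atoms? You can read them straight off the drawing: `O=c1o[cH:2][cH:7][cH:6][cH:5]1.CN(C)C(=O)[CH:3]=[CH2:8]>>CN(C)C(=O)[C@H:3]1[C@@H:5]2C(=O)O[C@@H:2]([CH:7]=[CH:6]2)[CH2:8]1`. The step drawn here, read from left to right, is a Diels-Alder reaction of a 2-pyrone with an alkene.

Take the pyrone on the left. It is a six-membered ring of five carbons and one oxygen, and one of those carbons is a carbonyl carbon. Its reacting ends are C2 and C5. What sits at C2? The ring oxygen. And at C5? The ring carbonyl group. Each of these two atoms carries one hydrogen.

Now look at the alkene, an acrylamide. You find the dimethylamide group on C3, joined through its carbonyl carbon, while C8 is a methylene end with two hydrogens.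

Which atoms meet on the product side? C5-C3 forms, and C2-C8 forms: the carbon with the amide group joins the ring carbon next to the carbonyl group, and the methylene end joins the ring carbon next to the oxygen. What happens to the double bonds as you draw them? C3-C8 drops to a single bond. In the old ring, C5-C6 and C7-C2 each drop to a single bond, and C6-C7 rises to a double bond.

The product is one bicyclic lactone. C2 and C5 are its bridgeheads, and three bridges of two atoms link them: the ester unit, the pair C6 and C7, and the pair C3 and C8. As drawn, C2, C3 and C5 are stereocentres, each with one hydrogen.

Geometries, harmonic frequencies and energies are all computed at B3LYP-D3(BJ)/def2-SVP in the gas phase; in this class two molecules become one; both reaction energies are taken between the separate, relaxed molecules of the two sides, the reactant side's energy being taken off the product side's; 298.15 K, every species an ideal gas at 1 atm. The correction of this step is +19.5 kcal/mol: its reaction energy is -27.5 kcal/mol in electronic energy and -8.0 kcal/mol in free energy. +15.9 kcal/mol is the entropy term by itself: two freely moving molecules have become one, which trades translation and rotation for vibration; beside the entropy term stands +3.6 kcal/mol of zero-point energy and thermal enthalpy. Over 22,021 computed steps of every class in which two molecules become one (up to 28 non-hydrogen atoms), the middle one of the corrections is +18.1 kcal/mol; four in five stay between +16.1 kcal/mol and +19.7 kcal/mol; for a similar step of a class not counted here: add 18.1 kcal/mol to its electronic reaction energy; margin 2.0 kcal/mol. That margin comes from the classes counted, most of them cycloadditions, and does not hold for every class: many steps that join two molecules add only about 15 kcal/mol. Narrowed to this class (317 counted steps) the median correction is +18.8 kcal/mol and four in five fall between +18.1 kcal/mol and +19.5 kcal/mol; this step's own correction lies at the upper end of that range. On a further step of the class the estimate of the reaction energy in free energy is its electronic reaction energy plus 18.8 kcal/mol, give or take 0.7 kcal/mol, that range's farthest reach from its median; a margin here is on the correction alone, not on the reaction energy's own accuracy. Here the rule by the count of molecules yields -9.4 kcal/mol and the calculation -8.0 kcal/mol: a gap of 1.4 kcal/mol, inside that rule's margin of 2.0 kcal/mol. By the class's rule the estimate is -27.5 kcal/mol plus 18.8 kcal/mol, or -8.7 kcal/mol: a gap of 0.7 kcal/mol to the computed -8.0 kcal/mol, inside that rule's margin of 0.7 kcal/mol; on this step the class's rule is the closer of the two.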